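Before any number is asked for, it pays to see what the drawing alone can tell. One partner is `CC[CH:1]=[N+:7]=[N-:4]`: an ethyl group and a hydrogen sit on C1, C1 is joined by a double bond to N7, which carries the formal positive charge, and N7 is joined to the terminal N4, which carries the formal negative charge. The other partner is `C/[CH:9]=[CH:3]/C=O`: C9 bears a methyl group, C3 bears the aldehyde group, and the two are joined by a double bond. The product is `CC[C@H:1]1[N:7]=[N:4][C@@H:9](C)[C@@H:3]1C=O`, a ring of five atoms in which the ethyl, aldehyde and methyl groups sit on three neighbouring carbon atoms.

Two new bonds are needed to get there. C1-C3 forms, which joins the carbon with the ethyl group to the carbon with the aldehyde group. N4-C9 forms, which joins the terminal nitrogen to the carbon with the methyl group. C1-N7 drops to a single bond, and C3-C9 drops to a single bond as well. At the transition state the reacting atoms C1, N7, N4, C9 and C3 form a ring of five atoms, with the aldehyde's carbonyl group s-trans to the reacting C3-C9 double bond.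

The drawing says nothing beyond this, and a sceptic has to ask the rest. Does the ring close in one go, or is there a halt on the way? Do the two new bonds change together or one after the other? Where on the path does the transition state lie, and how high is it?

None of these can be asked without agreed terms. For the bonds, by bond order is meant the Wiberg bond order in the IAO basis. For the energies, the level is B3LYP-D3(BJ)/def2-SVP in the gas phase and the energies are given in electronic energy, unless something else is named; a barrier is counted from the complex of the two partners.

Start near the reactant end and look at the two gaps that have to close, from C1 to C3 and from N4 to C9. In the calculation, at 24% of the stretch of the path in which the bonds change the electronic energy at B3LYP-D3(BJ)/def2-SVP in the gas phase is 12.1 kcal/mol above the complex of the two partners, with C1-C3 at 2.48 Å (bond order 0.13), N4-C9 at 2.36 Å (0.17).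

What has to be known next is the place of the top. According to the computed path, the transition state comes at 43% of the stretch of the path in which the bonds change. How is that position to be judged? Judged by how far the bond changes have come, the transition state is early.

Now the height. The saddle point stands as a 15.2 kcal/mol barrier in electronic energy above the complex of the two partners at B3LYP-D3(BJ)/def2-SVP in the gas phase. Does one method alone deserve trust on this? A second energy on the same geometry comes out as a 16.4 kcal/mol barrier in electronic energy above the complex of the two partners at ωB97M-V/def2-TZVP//B3LYP-D3(BJ)/def2-SVP in the gas phase.

The question of a halt comes next, and here the path runs in one stage.

Then the sequence of the two new bonds. Each bond has its own midpoint of change: C1-C3 is half changed at 56% of the stretch of the path in which the bonds change, and N4-C9 is half changed at 53% of that stretch. As for the order, along the path N4-C9 and C1-C3 change together.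

What remains is the product end. The things to look at there are again the two distances that close the ring, their bond orders, and where the energy stands against the complex. For the optimised path, at 98% of the stretch of the path in which the bonds change the electronic energy at B3LYP-D3(BJ)/def2-SVP in the gas phase is 17.1 kcal/mol below the complex of the two partners, with C1-C3 at 1.65 Å (bond order 0.90), N4-C9 at 1.59 Å (0.91).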